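The methyl member, then the cyclopropyl member: `C[N+:4]([B-:1](F)(F)[CH2:3][CH:5]=[CH2:8])=[C:9](C)C>>C[N:4]([B:1](F)F)[C:9](C)(C)[CH2:8][CH:5]=[CH2:3]` and `C[C:9](C)=[N+:4](C1CC1)[B-:1](F)(F)[CH2:3][CH:5]=[CH2:8]>>C[C:9](C)([CH2:8][CH:5]=[CH2:3])[N:4](C1CC1)[B:1](F)F`.

Read from left to right, both reactions drawn here are of one class: each is a transfer of the allyl group from boron to the imine carbon within the adduct of an allylborane with an imine, over a ring of six, giving an aminoborane.

One change separates the two structures: the group on N4 is a methyl group in the methyl member and a cyclopropyl group in the cyclopropyl member. The rest of the drawing is identical. In each reactant, N4 carries a formal positive charge and is bonded to that group, to B1 and, by a double bond, to C9. B1 carries a formal negative charge and holds two fluorines and the allyl chain. That chain runs from C3, the carbon on boron, through C5 to the methylene end C8, with the double bond between C5 and C8. C9 bears two methyl groups.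

For both members, C8-C9 forms and C3-B1 breaks. In the same step, C8-C5 drops to a single bond, C5-C3 rises to a double bond and N4-C9 drops to a single bond.

The changed group sits directly on N4. N4 keeps all three of its neighbours and stands next to C9, a carbon of the new bond.

In each product, C9 holds two methyl groups, N4 and C8. The chain ends in a double bond between C5 and C3, and N4 holds the changed group, C9 and a difluoroboron unit with no formal charges.

The level B3LYP-D3(BJ)/def2-SVP and the gas phase apply to every barrier here; for either member a barrier is the height above the reactant at its lowest located minimum; no lower barrier is named where the two lie within 1.0 kcal/mol; both kinds of energy are computed on one set of geometries, optimised at B3LYP-D3(BJ)/def2-SVP, with the harmonic frequencies from there; a free energy here means 298.15 K and an ideal gas at 1 atm for every molecule.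

In electronic energy one finds a barrier of 11.4 kcal/mol for the methyl member and of 10.0 kcal/mol for the cyclopropyl member; between the two lies a gap of 1.4 kcal/mol, the cyclopropyl member being the lower.

The methyl member comes to a barrier of 14.6 kcal/mol in free energy, the cyclopropyl member to one of 13.0 kcal/mol, a gap of 1.6 kcal/mol with the cyclopropyl member as the lower.

From electronic energy to free energy the methyl member's barrier moves by +3.2 kcal/mol and the cyclopropyl member's by +3.0 kcal/mol; the gap, the cyclopropyl member's barrier less the methyl member's, goes from -1.4 kcal/mol to -1.6 kcal/mol: a move of 0.2 kcal/mol.

Across 101 counted pairs of 97 reactions in this class, 1.6 kcal/mol is the median size of a barrier's move and 0.3 kcal/mol that of a gap's; eight of ten gaps move by 0.7 kcal/mol or less; counted over the 71 pairs whose gap is called in electronic energy: the same order in free energy in 64, the other order in none, too close to call in 7; this pair is one of those counted.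

As for a further pair of this class, the gap in free energy is usually found within 0.7 kcal/mol of the gap in electronic energy; a single barrier is another matter: its median move, 1.6 kcal/mol, is at least twice the gap's, 0.3 kcal/mol; the 0.7 kcal/mol comes from the spread of the gaps' moves and says nothing of the error of the harmonic treatment.

This pair's gap moves by 0.2 kcal/mol, within the allowance of 0.7 kcal/mol; the cyclopropyl member has the lower barrier in electronic energy and in free energy alike: the order holds.

How often such an estimate holds was counted on some computed cases of the class; for further cases it may hold less often.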